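Start with what you can read off the drawing, group by group, in this reaction: `C/[N+:7]([CH2-:9])=[CH:5]\C#N.FC(F)(F)C(F)(F)[CH:6]=[CH2:8]>>C[N:7]1[CH2:9][CH2:8][C@@H:6](C(F)(F)C(F)(F)F)[C@@H:5]1C#N`. What sits on the reacting atoms of the molecule on the left? N7 carries a methyl group and a formal positive charge, with a double bond to C5 and a single bond to C9. C5 carries one hydrogen and the cyano group. C9 is a methylene end with a formal negative charge. You therefore have three atoms in a row, C5, N7 and C9, with a carbon at each end.

And the other molecule? C6 and C8 are joined by a double bond. C6 carries one hydrogen and the pentafluoroethyl group, and C8 is a methylene end with two hydrogens.

What has to happen? Read the product ring around, and you can pair the ends. C5-C6 forms, which puts the carbon with the cyano group next to the carbon with the pentafluoroethyl group. C9-C8 forms in the same step, which joins the two methylene ends. C6-C8 drops to a single bond, and so does C5-N7. Count the ring of the product: N7, C9, C8, C6, C5, five atoms. Where do the groups end up? The cyano group stays on C5, right beside the ring nitrogen, and the pentafluoroethyl group stays on C6. N7 keeps its methyl group and carries no formal charge in the product, and C9 carries none either. C5 and C6 are stereocentres as drawn.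

Two new bonds belong to this one step, and its saddle point is the exo transition state. How high is that saddle point?

Each number in a solvent rests on single points at the gas-phase geometries, in electronic energy at B3LYP-D3(BJ)/def2-SVP, and is set against the gas phase; the barrier is counted from the complex of the two partners; up to 0.5 kcal/mol counts as about the same. The calculation gives a barrier of 1.2 kcal/mol in the gas phase. In acetonitrile the conductor-like model raises the barrier by 0.8 kcal/mol and SMD raises it by 0.8 kcal/mol. In toluene the conductor-like model raises the barrier by 0.4 kcal/mol and SMD raises it by 0.4 kcal/mol: both count as about the same as in the gas phase. Between the two solvents in the conductor-like model the barrier differs by 0.4 kcal/mol, which counts as about the same. The charges are IAO charges. The labelled atoms are N7, the nitrogen with the methyl group, C5 and C9, the two carbons bonded to it, and C6 and C8, the two carbons of the double bond; at them C5-C6 and C9-C8 form and C6-C8 drops to a single bond, as does C5-N7. At the transition state the labelled atoms bear about as much charge, signs aside, as at the reactant end of the path. Take 100 steps computed alike whose labelled atoms bear about as much charge, signs aside, at the transition state: acetonitrile in the conductor-like model lowers the barrier in 51 of them, leaves it about the same in 33 and raises it in 16; this step is among the 16 with the higher barrier; in SMD acetonitrile raises this step's barrier.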